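`C/[C:4](=[CH:3]/[C:7](C(F)(F)F)=[O:9])[O:5][CH:6]=O>>C[C:4](/[CH:3]=[C:7](/C(F)(F)F)[O:9][CH:6]=O)=[O:5]`

`CC(C)(C)[C:7](/[CH:3]=[C:4](/C)[O:5][CH:6]=O)=[O:9]>>CC(C)(C)/[C:7](=[CH:3]/[C:4](C)=[O:5])[O:9][CH:6]=O`

Read from left to right, both reactions drawn here are of one class: each is a 1,5-shift of an acyl group between the two oxygens of an enol ester of a 1,3-dicarbonyl compound.

One group differs between the two structures: the substituent on C7, a trifluoromethyl group in the trifluoromethyl member and a tert-butyl group in the tert-butyl member. Everything else is shared, so these notes cover both at once. Each reactant has the chain C4, C3, C7, with a double bond between C4 and C3. C4 carries a methyl group and the oxygen O5, C3 carries one hydrogen, and C7 is a ketone carbon with O9 as its carbonyl oxygen. O5 bears the formyl group, whose carbon is C6. In both reactions O9-C6 forms and O5-C6 breaks. C7-C3 rises to a double bond, C3-C4 drops to a single bond, C4-O5 rises to a double bond and O9-C7 drops to a single bond. The varied group sits directly on C7, which keeps all its neighbours. That places it next to O9, the atom that takes up C6, and further off from O5, which lies beyond C3 and C4. Each product is an enol ester with the formyl group on O9, and C4 is now the carbonyl carbon of a methyl ketone, with O5 as its oxygen.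

The geometries come from the gas phase for both media; either member's barrier starts from the reactant at its lowest located minimum; every barrier below is an electronic energy at B3LYP-D3(BJ)/def2-SVP; two barriers that lie 1.0 kcal/mol or less apart count as too close to call.

In the gas phase the barrier is 12.4 kcal/mol for the trifluoromethyl member and 10.4 kcal/mol for the tert-butyl member; the tert-butyl member's is the lower by 2.0 kcal/mol.

The barriers in a conductor-like polarizable continuum model of acetonitrile are 13.1 kcal/mol for the trifluoromethyl member and 10.5 kcal/mol for the tert-butyl member; the tert-butyl member's is the lower by 2.6 kcal/mol.

With the change of medium the trifluoromethyl member's barrier moves by +0.7 kcal/mol and the tert-butyl member's by +0.1 kcal/mol; the gap, the tert-butyl member's barrier less the trifluoromethyl member's, goes from -2.0 kcal/mol to -2.6 kcal/mol: a move of 0.6 kcal/mol.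

Over 311 counted pairs, made of 235 reactions of this class, a barrier's move has a median size of 0.5 kcal/mol, a gap's move one of 0.3 kcal/mol, and eight of ten gaps move by no more than 0.8 kcal/mol; where the gap is called in the gas phase, in 175 pairs, the order holds in the conductor-like model of acetonitrile in 149, turns in none and is too close to call in 26; this pair is one of those counted.

Where a further pair of the class comes in, carry the gap over from the gas phase to the conductor-like model of acetonitrile unchanged and allow 0.8 kcal/mol, which covers eight cases of ten; a single barrier moves further, though by less than twice as much: 0.5 kcal/mol in the median against 0.3 kcal/mol; what is counted is what the change of medium does to a pair's gap, not the error of the continuum model.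

Here the gap moves by 0.6 kcal/mol, which is within the allowance of 0.8 kcal/mol; the tert-butyl member has the lower barrier in the gas phase and in the conductor-like model of acetonitrile alike: the order holds.

How often such an estimate holds was counted on some computed cases of the class; for further cases it may hold less often.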